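The bonds to make and the bonds to give up can all be read from the atom labels of `[CH:5]#[N+:1][O-:8].COC(=O)[C:7]#[C:2]c1ccccc1>>COC(=O)[c:7]1[cH:5][n:1][o:8][c:2]1-c1ccccc1`. The step drawn here, read from left to right, is a 1,3-dipolar cycloaddition of a nitrile oxide to an alkyne. The nitrile oxide is a chain of three heavy atoms: C5 carries one hydrogen and a triple bond to N1, and N1 carries O8 on its other side. N1 has a formal plus charge and O8 a formal minus charge. The alkyne has two carbons, C7 and C2, joined by a triple bond. C7 bears the methyl ester group, attached through its carbonyl carbon, and C2 bears an unsubstituted phenyl ring. Neither alkyne carbon has a hydrogen, and the two ends are distinct. The pairing as drawn joins C5 to the ester-bearing carbon C7, and O8 to the phenyl-bearing carbon C2. C5-C7 forms, a new carbon-carbon bond, and O8-C2 forms, a new carbon-oxygen bond. With the ring written in alternating bonds, C5-N1 drops from a triple to a double bond and C7-C2 drops from a triple to a double bond, while N1 stays bonded to O8. No bond between the reacting atoms breaks outright, and every atom of both partners stays in the one product. That product has a new five-membered ring made of C7, C5, N1, O8 and C2. The formal charges on N1 and O8 are gone; C5 keeps its hydrogen, C7 its ester group and C2 its phenyl ring. The geometries come from B3LYP-D3(BJ)/def2-SVP; the barriers, electronic energies in the gas phase, count from the separated molecules. From B3LYP-D3(BJ)/def2-SVP to ωB97M-V/def2-TZVP this step's barrier goes from 8.0 kcal/mol to 12.7 kcal/mol: by +4.7 kcal/mol. In its class, 107 steps computed alike, the same change comes to +4.4 kcal/mol in the median and to between +3.4 kcal/mol and +6.1 kcal/mol in eight of ten: this step lies inside that span. Add the class's median to a barrier at B3LYP-D3(BJ)/def2-SVP: in eight of ten or more of these steps the sum lay within 1.7 kcal/mol of the barrier at ωB97M-V/def2-TZVP; on a next step of the class allow for as much. On this step itself 8.0 kcal/mol with the median added gives 12.4 kcal/mol, 0.3 kcal/mol from the 12.7 kcal/mol at ωB97M-V/def2-TZVP: within that allowance.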